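Notes on this one, for later. The forecaster had the structures, the list of bonds that change, the level, the medium and the question, and it saw no number from the calculation. The step as drawn:

`N(c1c2c([nH]c(=O)c(=O)[nH]2)cc(Cl)c1Cl)(S(C)(=O)=O)C[C@H:4]([CH3:7])[O:8][C:2](=[O:6])C>>[OH:6][C:2](C)=[O:8].[CH:4](=[CH2:7])CN(S(=O)(C)=O)c1c(Cl)c(Cl)cc2c1[nH]c(=O)c(=O)[nH]2`

The drawing shows a loss of acetic acid from an acetate.

Reading the labels: C2 is the acetate carbon, carrying the carbonyl oxygen O6 and the ester oxygen O8. O8 links C2 to C4, a secondary carbon that bears the methyl carbon C7 and a methylene on the sulfonamide nitrogen. H7 is one of the hydrogens on C7. The nitrogen also carries a sulfonyl group and a fused ring system with two chlorines. O6-H7 forms, and O8-C4 and C7-H7 break. C2-O6 becomes single, while C2-O8 and C4-C7 each rise to a double bond.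

The forecaster reasoned that positive charge should build at C4 and negative charge on the acetate unit. It judged that a secondary C4 should help. It argued that the sulfonyl group and the electron-poor ring should keep the nitrogen from donating to C4. It expected that nitrogen to destabilize the charge at C4 by induction, and it expected a barrier above that of a simple isopropyl ester. It reasoned that the withdrawing group should discourage ionization, so that O8-C4 should be somewhat less stretched than with a cation-stabilizing group. The forecaster pictured H7 somewhat closer to O6 than to C7. It thought the basic carbonyl oxygen should pull H7 off C7.

Now the calculation. Both geometries and energies stem from a neural network potential, OrbMol v2. The potential imitates ωB97M-V/def2-TZVPD. A small network taught on like steps at the potential's target DFT level adjusted the electronic energies and left the geometries unchanged. The zero is the starting minimum, with gas-phase electronic energy.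

For the height of this step the calculation yields a barrier that comes to 48.2 kcal/mol. The blind guess of 50.0 kcal/mol for the barrier was 1.8 kcal/mol too high. The reaction itself comes with a 12.6 kcal/mol reaction energy from start to end of the path, the products lying together as one complex. The path was followed from one initial conformer.

On to the bonds. Wiberg bond orders are those of GFN2-xTB.

Take the breaking bond to C4. The optimised structures give O8-C4 at 1.45 Å at the path's reactant end. Beside that stand an O8-C4 bond order of 0.27 at the transition state and O8-C4 at 2.07 Å at the saddle. The guess of 2.12 Å for O8-C4 proved 0.05 Å too long.

Next C7-H7, the other bond that breaks. Here the computed numbers are C7-H7 at 1.09 Å at the reactant end of the path and C7-H7 at 1.29 Å at the saddle. That bond also carries a C7-H7 bond order of 0.48.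

The acetate unit shows a C2-O6 bond order of 1.46 and a C2-O8 bond order of 1.42. The carbon pair C4 and C7 carries a C4-C7 bond order of 1.41.

Now O6-H7, the one bond that forms. The computation shows O6-H7 of length 0.97 Å at the end of the path. Against that come an O6-H7 bond order of 0.32 at the transition state and O6-H7 at 1.36 Å at the saddle point. The guess of 1.27 Å for O6-H7 was 0.09 Å too short. The guess that H7 would sit closer to O6 did not hold, as it lies closer to C7 at the saddle. Electronic energies include no zero-point energy, while a hydrogen moves in this step. Not drawn is a hydrogen bond at the transition state and at the end, from a hydrogen on nitrogen to O8.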